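Question: what does "the barrier" mean for the addition of `N#C[C:6]#[N+:1][O-:7]` to `O=C1C=CC(=O)[C:3](Cl)=[CH:5]1`, and which numbers may be quoted for it?

Answer. C6-C3 forms and O7-C5 forms; these are the two new bonds, and no bond of the drawn structures is broken outright. C6-N1 drops from a triple to a double bond, and C3-C5 drops to a single bond. C3 bears the chlorine, C5 bears a hydrogen, and C6 bears the cyano group. The labelled equation is `N#C[C:6]#[N+:1][O-:7].O=C1C=CC(=O)[CH:5]=[C:3]1Cl>>N#C[C:6]1=[N:1][O:7][C@@H:5]2C(=O)C=CC(=O)[C@:3]12Cl`. At the saddle point the reacting atoms C6, N1, O7, C5 and C3 form a ring of five atoms. In the product `N#C[C:6]1=[N:1][O:7][C@@H:5]2C(=O)C=CC(=O)[C@:3]12Cl` this ring is fused to the six-membered ring of the second partner along C3-C5.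

How high does this saddle point lie, and from where is the height counted? A convention has to be fixed at the outset: what follows is electronic energy at ωB97M-V/def2-TZVP on geometries from B3LYP-D3(BJ)/def2-SVP in the gas phase wherever nothing else is named, with each barrier counted from the separated molecules. On these terms the calculation gives a barrier of 16.2 kcal/mol in electronic energy above the separated molecules at ωB97M-V/def2-TZVP//B3LYP-D3(BJ)/def2-SVP in the gas phase.

What becomes of the number when the zero is moved? With the other starting point, the same saddle point shows a barrier of 20.0 kcal/mol in electronic energy above the complex of the two partners at ωB97M-V/def2-TZVP//B3LYP-D3(BJ)/def2-SVP in the gas phase.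

What do other levels give for the same geometries? Set side by side, keeping the structures of the saddle point and of the minima on both sides as B3LYP-D3(BJ)/def2-SVP gave them, the barrier in electronic energy above the separated molecules in the gas phase is 12.9 kcal/mol at B3LYP-D3(BJ)/def2-SVP, 20.2 kcal/mol at B3LYP/6-31G(d), 15.6 kcal/mol at PBE0-D3(BJ)/def2-TZVP, 16.8 kcal/mol at ωB97X-D/def2-SVP and 16.2 kcal/mol at ωB97M-V/def2-TZVP. How large is each shift? For one of them, in electronic energy in the gas phase, the change from B3LYP-D3(BJ)/def2-SVP to B3LYP/6-31G(d)//B3LYP-D3(BJ)/def2-SVP raises the barrier, counted from the separated molecules, by 7.2 kcal/mol. Next, in electronic energy in the gas phase, the change from B3LYP-D3(BJ)/def2-SVP to PBE0-D3(BJ)/def2-TZVP//B3LYP-D3(BJ)/def2-SVP raises the barrier, counted from the separated molecules, by 2.7 kcal/mol. For the remaining one, in electronic energy in the gas phase, the change from B3LYP-D3(BJ)/def2-SVP to ωB97X-D/def2-SVP//B3LYP-D3(BJ)/def2-SVP raises the barrier, counted from the separated molecules, by 3.9 kcal/mol.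

How far apart do the two zeros lie? Here counted from the complex of the two partners the barrier in electronic energy at B3LYP-D3(BJ)/def2-SVP in the gas phase is 5.8 kcal/mol higher than counted from the separated molecules. The depth of the complex is no sharp number here: in a double-zeta basis close partners borrow each other's basis functions, and that lowers both the complex and the transition state by a few kcal/mol against the separated molecules.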